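What happens in `C/[N+:9]([CH2-:1])=[CH:4]\C#N.COC[CH:3]=[CH2:5]>>COC[C@@H:3]1[CH2:1][N:9](C)[C@@H:4](C#N)[CH2:5]1`, and how high is its barrier?

Let us start with the groups on and next to the atoms that react. In the left-hand partner, three atoms form a chain: C1, N9 and C4. C1 is a methylene end with a formal minus charge. N9, in the middle, carries a formal plus charge and a methyl group, and a double bond ties it to C4. C4 bears one hydrogen and the cyano group. In the right-hand partner, the double bond runs between C3 and C5. C5 is a terminal methylene, and C3 bears one hydrogen and the methoxymethyl group, whose oxygen stands one carbon away from C3.

Now look at the product and ask what is joined to what. It is a pyrrolidine, a saturated ring of five atoms: four carbons and one nitrogen. Going round it from N9, the atoms stand in the order N9, C1, C3, C5, C4. Two of those links are absent from the starting structures, so two bonds form: C1-C3 and C4-C5. The two ends of the chain thus meet the two ends of the double bond. The methylene end C1 joins the carbon that bears the methoxymethyl group, and C4, with its cyano group, joins the terminal C5. C5-C3 drops to a single bond. The product shows no formal charges, and N9 is a neutral amine nitrogen with three single bonds: to C1, to C4 and to its methyl group. C1 and C5 each keep two hydrogens, and C5 stands between the two carbons that bear the substituents. Both substituents appear unchanged on the ring, and C3 and C4 are stereocentres as drawn.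

Each number in a solvent rests on single points at the gas-phase geometries, in electronic energy at B3LYP-D3(BJ)/def2-SVP, and is set against the gas phase; the barrier is counted from the complex of the two partners; up to 0.5 kcal/mol counts as about the same. The calculation finds a barrier of 5.5 kcal/mol in the gas phase for this exo transition state. In the conductor-like model acetonitrile raises the barrier by 1.1 kcal/mol and toluene raises it by 0.6 kcal/mol. In SMD acetonitrile raises the barrier by 1.1 kcal/mol and toluene raises it by 0.6 kcal/mol. For each solvent the two continuum models, the conductor-like one and SMD, give barriers within 0.5 kcal/mol of each other. Charges are IAO charges. The labelled atoms are C1, N9 and C4 of the three-atom chain and C3 and C5 of the double bond of the other partner; at them C4-C5 forms, C1-C3 forms and C5-C3 drops to a single bond. Signs aside, the labelled atoms bear 0.15 e less charge at the transition state than at the reactant end of the path. Of every 100 steps computed alike whose labelled atoms bear over 0.10 e less charge, signs aside, at the transition state, acetonitrile in the conductor-like model lowers the barrier in 31, leaves it about the same in 35 and raises it in 34: this step is one of the 34 with the higher barrier; in SMD acetonitrile raises this step's barrier.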